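What does "the barrier" mean for the step `C[N-:5][N+:8]#[C:1]C(F)(F)F.COC(=O)[C:2](CO)=[CH2:4]>>COC(=O)[C@:2]1(CO)[N:5](C)[N:8]=[C:1](C(F)(F)F)[CH2:4]1`, when one saddle point can be quoted as several different numbers?

Two bonds have to be made: C1-C4 and N5-C2 form. C1 carries the trifluoromethyl group, C2 carries the ester group and the hydroxymethyl group, and C4 is the methylene end of the alkene. C4-C2 drops to a single bond. C1-N8 is drawn triple on the left and double on the right. C1, C4, C2, N5 and N8 then make up a ring of five atoms in the product `COC(=O)[C@@]1(CO)CC(C(F)(F)F)=NN1C`. The step drawn here, read from left to right, is a 1,3-dipolar cycloaddition of a nitrile imine to an alkene.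

One saddle point lies between these structures. How high is it, in which kind of energy, and from which zero is it counted? Here energies are given in electronic energy at ωB97M-V/def2-TZVP//B3LYP-D3(BJ)/def2-SVP in the gas phase and a barrier is counted from the separated molecules, unless something else is named. The calculation finds a 2.1 kcal/mol barrier above the separated molecules, in electronic energy at ωB97M-V/def2-TZVP//B3LYP-D3(BJ)/def2-SVP in the gas phase.

Now the kinds of energy, one after the other. Zero-point energy is the vibrational energy that a molecule keeps even in its lowest vibrational level. With this term the step has a 2.8 kcal/mol barrier above the separated molecules, in electronic energy with zero-point energy at ωB97M-V/def2-TZVP//B3LYP-D3(BJ)/def2-SVP in the gas phase. Enthalpy gives a 2.6 kcal/mol barrier above the separated molecules, in enthalpy at ωB97M-V/def2-TZVP//B3LYP-D3(BJ)/def2-SVP in the gas phase. Free energy brings a 16.0 kcal/mol barrier above the separated molecules, in free energy (harmonic, 1 atm) at ωB97M-V/def2-TZVP//B3LYP-D3(BJ)/def2-SVP in the gas phase. The treatment of the low modes comes next, with a 16.9 kcal/mol barrier above the separated molecules, in free energy (low modes after Grimme, 1 atm) at ωB97M-V/def2-TZVP//B3LYP-D3(BJ)/def2-SVP in the gas phase. The other standard state gives a 14.1 kcal/mol barrier above the separated molecules, in free energy (harmonic, 1 M) at ωB97M-V/def2-TZVP//B3LYP-D3(BJ)/def2-SVP in the gas phase. With both changes in place, the step has a 15.0 kcal/mol barrier above the separated molecules, in free energy (low modes after Grimme, 1 M) at ωB97M-V/def2-TZVP//B3LYP-D3(BJ)/def2-SVP in the gas phase.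

Every barrier so far starts from the separated molecules. A second zero brings a 10.0 kcal/mol barrier above the complex of the two partners, in electronic energy at ωB97M-V/def2-TZVP//B3LYP-D3(BJ)/def2-SVP in the gas phase. Enthalpy on this count gives a 9.1 kcal/mol barrier above the complex of the two partners, in enthalpy at ωB97M-V/def2-TZVP//B3LYP-D3(BJ)/def2-SVP in the gas phase. Free energy on this count gives a 10.2 kcal/mol barrier above the complex of the two partners, in free energy (harmonic, 1 atm) at ωB97M-V/def2-TZVP//B3LYP-D3(BJ)/def2-SVP in the gas phase.

How far apart do the two zeros lie at the level of the geometries? Counted from the complex of the two partners the barrier in electronic energy at B3LYP-D3(BJ)/def2-SVP in the gas phase is 11.5 kcal/mol higher than counted from the separated molecules. Keep basis-set superposition in mind: with a double-zeta basis, partners that sit close use each other's basis functions, so the complex and the saddle point both come out a few kcal/mol too low relative to the separated molecules.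

Where does the step lead? The step has a reaction energy of -58.9 kcal/mol between the minima at the two ends of the path, in electronic energy at B3LYP-D3(BJ)/def2-SVP in the gas phase. The path also shows a reaction energy of -65.3 kcal/mol between the minima at the two ends of the path, in electronic energy at ωB97M-V/def2-TZVP//B3LYP-D3(BJ)/def2-SVP in the gas phase.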